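Six atoms form the ring in which the bonds change, and a sceptic starts by writing them down: `c1cncc([C:1]#[C:8][CH2:6][B:3]2OCCO2)c1.[CH2:2]=[O:9]>>c1cncc([C:1](=[C:8]=[CH2:6])[CH2:2][O:9][B:3]2OCCO2)c1`. Partner A is `[C:8](#[C:1]c1cccnc1)[CH2:6][B:3]1OCCO1`, which bears C1, B3, C6 and C8, and partner B is `[CH2:2]=[O:9]`, which bears C2 and O9. As drawn, from left to right, this step is a propargylboration of an aldehyde, in which the far end of the triple bond takes the carbonyl carbon over a ring of six.

Walking round the ring from the alkyne carbon that carries the pyridine ring gives C1, C8, C6, B3, O9, C2, and back to C1. Reading the two sides of the drawing against each other, two bonds form, C1-C2 and B3-O9, and one breaks, C6-B3. C8-C6 rises to a double bond, C1-C8 drops from a triple to a double bond and O9-C2 drops to a single bond. B3 sits in a five-membered ring with two oxygen atoms, and C2 carries two hydrogens.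

One term needs pinning down now: by bond order is meant the Wiberg bond order in the IAO basis, by charge the IAO charge, at B3LYP-D3(BJ)/def2-SVP. What needs asking next? Do these bonds change in a single event, or does something stand between the two ends? And if there is a single event, do the bonds keep pace, or does one of them run ahead of the others?

Along the path the bonds change in one stage. That leaves the saddle point, where the optimised structure has C1-C2 at 2.19 Å and B3-O9 at 1.53 Å and C6-B3 at 1.76 Å at the transition state. A distance needs a starting value, and the bond that breaks begins from a C6-B3 distance of 1.58 Å at the reactant end of the path.

How far has each bond come? B3-O9 has covered 64% of the way to its product bond order at the transition state, while C1-C2 has covered 30% of the way to its product bond order. For the bond that breaks, C6-B3 has covered 31% of the way to its product bond order. As for the sequence, along the path C1-C2 lags behind B3-O9, and along the path C6-B3 lags behind B3-O9. The remaining pair needs checking too: along the path C1-C2 and C6-B3 change together. Where does that put the saddle point between the two ends? The three forming and breaking bonds have made 42% of their change in bond order on average at the transition state, and this is a central transition state.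

Now the question of cost, with the terms stated plainly: here the level is ωB97M-V/def2-TZVP//B3LYP-D3(BJ)/def2-SVP in the gas phase, energies are told in electronic energy and a barrier is measured from the complex of the two partners, save where something else is named. What does it take to bend each partner into shape? The electronic distortion energy of partner A at B3LYP-D3(BJ)/def2-SVP in the gas phase, 41.3 kcal/mol, is larger than that of partner B, 8.6 kcal/mol. Against that bill stands an electronic interaction energy of -50.4 kcal/mol between the two distorted partners at the transition state at B3LYP-D3(BJ)/def2-SVP in the gas phase.

How high is the barrier, and how much hangs on the choice of functional? With the saddle point and the minima on both sides kept as optimised at B3LYP-D3(BJ)/def2-SVP, the barrier in electronic energy above the complex of the two partners in the gas phase comes to 9.4 kcal/mol at B3LYP-D3(BJ)/def2-SVP, 11.0 kcal/mol at M06-2X/6-311+G(d,p), 6.3 kcal/mol at PBE0-D3(BJ)/def2-TZVP, 13.5 kcal/mol at ωB97X-D/def2-TZVP and 11.1 kcal/mol at ωB97M-V/def2-TZVP. Where does the step end? The calculation closes the path with a -37.1 kcal/mol reaction energy at ωB97M-V/def2-TZVP//B3LYP-D3(BJ)/def2-SVP in the gas phase, in electronic energy, between the minima at the two ends of the path.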